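The question is which bonds this step changes and how far its barrier is corrected: `C[C@:3]1(C2CCC2)[CH:8]=[CH:6][CH2:7][S:9]1(=O)=O>>C/[C:3](C1CCC1)=[CH:8]/[CH:6]=[CH2:7].O=[S:9]=O`. C3 carries a methyl group and a cyclobutyl group besides its ring bonds to S9 and C8, and it bears no hydrogen. C7, the other carbon on sulfur, is a methylene group bonded to S9 and C6. S9 carries two oxygens, each drawn with a double bond. The step drawn here, read from left to right, is a cheletropic loss of sulfur dioxide from a 3-sulfolene to a diene. The ring of the reactant has five members, S9, C3, C8, C6 and C7 in that order, and its one carbon-carbon double bond stands between C8 and C6, with a hydrogen on each of these two atoms. Sulfur is held in the ring by two carbons, C3 and C7, and the step severs both links: C3-S9 breaks and C7-S9 breaks. The ring opens, and S9 leaves with its two oxygens as sulfur dioxide. In the open chain of the diene, C3-C8 rises to a double bond, C8-C6 drops to a single bond and C6-C7 rises to a double bond; C3 now bears its methyl and cyclobutyl groups on a double bond, and C7 is a methylene end with two hydrogens. One level throughout, B3LYP-D3(BJ)/def2-SVP, geometries and harmonic frequencies included; 298.15 K, an ideal gas at 1 atm; in this class one molecule passes through the saddle point; each barrier is taken from the reactant at its lowest located minimum. A free energy of activation holds more than the electronic barrier: the changes in zero-point energy and thermal enthalpy, and the entropy change times minus the temperature. For this step the calculation gives 23.1 kcal/mol in electronic energy and 19.9 kcal/mol in free energy: its correction is -3.2 kcal/mol. By itself the entropy term is -1.6 kcal/mol: on one molecule's way to the saddle point, translation and nearly all rotation stay as they were. -2.6 kcal/mol is the median correction over 488 of the class's steps, and -3.3 kcal/mol to -1.8 kcal/mol holds four in five of them; the step told here lies inside that range. For a further step of the class: its electronic barrier less 2.6 kcal/mol, margin 0.8 kcal/mol: enough in at least four of five counted steps. Applied here the rule yields 20.5 kcal/mol, the calculation 19.9 kcal/mol; that leaves 0.6 kcal/mol, which is inside the margin. This step's electronic barrier is better taken from ωB97M-V/def2-TZVP, which on the same geometries gives 37.3 kcal/mol.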